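`CCC(=O)/[C:2](=[CH:9]/[CH:5]=[CH2:1])[CH:6]=[CH2:3]>>CCC(=O)[C:2]1=[CH:6][CH2:3][CH2:1][CH:5]=[CH:9]1`

`CC(=O)c1ccc(/[C:2](=[CH:9]/[CH:5]=[CH2:1])[CH:6]=[CH2:3])cc1>>CC(=O)c1ccc([C:2]2=[CH:6][CH2:3][CH2:1][CH:5]=[CH:9]2)cc1`

The two reactions shown share their class: either one, taken from left to right as drawn, is a 6 pi electrocyclic ring closure.

The single change between the two structures is the group on C2: a propanoyl group in the propanoyl member, a 4-acetylphenyl group in the 4-acetylphenyl member. On the left-hand side of each reaction stands an open chain of six carbons with three double bonds, running C1, C5, C9, C2, C6, C3, with methylene ends at C1 and C3. On the right-hand side, the same six carbons make up a six-membered ring with two double bonds. C1-C3 forms as the new bond that closes the ring. C1-C5, C9-C2 and C6-C3 each drop to a single bond, and C5-C9 and C2-C6 each rise to a double bond. No connection between two atoms is lost. The changed group therefore stands on an atom whose bonds change, on both sides: C2 is an inner carbon of the chain on the left and a ring carbon on the right, where C6 lies between it and the methylene carbon C3. In the propanoyl member, a carbonyl carbon is bonded directly to C2, and that carbonyl carbon carries the ethyl end of the group. In the 4-acetylphenyl member, a benzene ring carbon is bonded to C2, and the acetyl group stands para to that bond, with the benzene ring between it and C2.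

Two reaction energies within 1.0 kcal/mol of each other are too close to call; otherwise the more negative one is named as the lower; the four reaction energies are electronic energies, computed for the gas phase; either member's reaction energy is a difference between the reactant and the product, each at its lowest located minimum: right-hand side less left-hand side; structures are not part of the comparison: reactants and products are those optimised at B3LYP-D3(BJ)/def2-SVP for both levels.

At B3LYP/def2-SVP the propanoyl member shows a reaction energy of -20.9 kcal/mol, the 4-acetylphenyl member one of -18.1 kcal/mol; the propanoyl member's reaction energy is the lower of the two, by 2.8 kcal/mol.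

For the reaction energy at B3LYP-D3(BJ)/def2-SVP the calculation returns -21.5 kcal/mol for the propanoyl member and -18.8 kcal/mol for the 4-acetylphenyl member; the two differ by 2.7 kcal/mol, with the propanoyl member the lower.

The difference, the 4-acetylphenyl member's reaction energy less the propanoyl member's, is what a formal exchange would cost or give: the 4-acetylphenyl member's reaction forwards together with the propanoyl member's backwards.

Between B3LYP/def2-SVP and B3LYP-D3(BJ)/def2-SVP the shifts in reaction energy are -0.6 kcal/mol for the propanoyl member, -0.7 kcal/mol for the 4-acetylphenyl member; with its sign, the difference is +2.8 kcal/mol before and +2.7 kcal/mol after the change, 0.1 kcal/mol apart.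

The count for this class covers 146 pairs built from 97 reactions: the median sizes are 0.8 kcal/mol for the shift of a reaction energy and 0.3 kcal/mol for the change of a difference; in eight pairs out of ten the change stays at 1.0 kcal/mol or less; 98 pairs can be ranked at B3LYP/def2-SVP, and at B3LYP-D3(BJ)/def2-SVP the ranking is unchanged in 95, reversed in none and lost, as too close, in 3; the pairs counted for the class include this pair.

For one more pair from the class, the difference at B3LYP/def2-SVP is kept as the estimate at B3LYP-D3(BJ)/def2-SVP, with 1.0 kcal/mol either way covering eight cases out of ten; of the 98 ranked pairs the ranking survives in 95; a difference changes by 0.3 kcal/mol in the median, a reaction energy on its own shifts by 0.8 kcal/mol: at least twice as much; what is measured is the change of level, not the error of either level.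

In this pair the difference changes by 0.1 kcal/mol, within the rule's 1.0 kcal/mol; the ranking is the same both times: the propanoyl member lies lower at B3LYP/def2-SVP and at B3LYP-D3(BJ)/def2-SVP.

How often such an estimate holds was counted on some computed cases of the class; for further cases it may hold less often.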